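Take a look at the reaction as drawn: `C[C:8](=[O:5])[C@H:2](C(F)F)[SiH:4](C)C>>C/[C:8]([O:5][SiH:4](C)C)=[CH:2]\C(F)F`. On the left, C2 carries a hydrogen, a difluoromethyl group and the dimethylsilyl group through Si4. Beside it stands C8, which holds a methyl group and the carbonyl oxygen O5. Now compare the right-hand side. What has to change? Si4-O5 forms and Si4-C2 breaks, while C2-C8 rises to a double bond and C8-O5 drops to a single bond. The step drawn here, read from left to right, is a 1,3-shift of a silyl group from carbon to oxygen.

So how high is the barrier of this step? And when you say "the barrier", which number do you mean? You hold one saddle point here, and several numbers can carry that name, all of them correct. Does the kind of energy move the number? Does the level of theory move it? Let us take these questions in turn.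

Energies are given in electronic energy at ωB97M-V/def2-TZVP//B3LYP-D3(BJ)/def2-SVP in the gas phase, unless something else is named, and a barrier is counted from the reactant at its lowest located minimum. Start from the bare electronic energy: the step has a barrier in electronic energy above the reactant at its lowest located minimum at ωB97M-V/def2-TZVP//B3LYP-D3(BJ)/def2-SVP in the gas phase that comes to 28.6 kcal/mol.

Now walk through the kinds of energy, one at a time. What does the zero-point energy do? The calculation places the step at a barrier in electronic energy with zero-point energy above the reactant at its lowest located minimum at ωB97M-V/def2-TZVP//B3LYP-D3(BJ)/def2-SVP in the gas phase that comes to 27.7 kcal/mol. And the enthalpy? Here you meet a barrier in enthalpy above the reactant at its lowest located minimum at ωB97M-V/def2-TZVP//B3LYP-D3(BJ)/def2-SVP in the gas phase that comes to 27.3 kcal/mol. Next comes the free energy, where the step shows a barrier in free energy (harmonic, 1 atm) above the reactant at its lowest located minimum at ωB97M-V/def2-TZVP//B3LYP-D3(BJ)/def2-SVP in the gas phase that comes to 28.1 kcal/mol. What about the treatment of low modes? That version of the free energy gives a barrier in free energy (low modes after Grimme, 1 atm) above the reactant at its lowest located minimum at ωB97M-V/def2-TZVP//B3LYP-D3(BJ)/def2-SVP in the gas phase that comes to 28.0 kcal/mol.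

One more choice remains. The standard state of a free energy for dissolved species is the fixed concentration at which each species is counted, in place of a fixed gas pressure. On that footing the step has a barrier in free energy (harmonic, 1 M) above the reactant at its lowest located minimum at ωB97M-V/def2-TZVP//B3LYP-D3(BJ)/def2-SVP in the gas phase that comes to 28.1 kcal/mol. With the low modes treated as before, you arrive at a barrier in free energy (low modes after Grimme, 1 M) above the reactant at its lowest located minimum at ωB97M-V/def2-TZVP//B3LYP-D3(BJ)/def2-SVP in the gas phase that comes to 28.0 kcal/mol.

You can also watch two of these changes as shifts on the level of the geometry. Going from electronic energy to enthalpy at B3LYP-D3(BJ)/def2-SVP in the gas phase lowers the barrier, counted from the reactant at its lowest located minimum, by 1.3 kcal/mol. Likewise, going from electronic energy to free energy (low modes after Grimme, 1 M) at B3LYP-D3(BJ)/def2-SVP in the gas phase moves the barrier, counted from the reactant at its lowest located minimum, by 0.6 kcal/mol, which counts as about the same.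

Now keep the geometries and change the level. The barrier in electronic energy above the reactant at its lowest located minimum in the gas phase, always with the saddle point and the minima on both sides as optimised at B3LYP-D3(BJ)/def2-SVP, comes to 30.9 kcal/mol at B3LYP-D3(BJ)/def2-SVP, 29.9 kcal/mol at PBE0-D3(BJ)/def2-SVP, 33.8 kcal/mol at ωB97X-D/6-311+G(d,p), 31.3 kcal/mol at ωB97X-D/def2-TZVP and 28.6 kcal/mol at ωB97M-V/def2-TZVP. Which way does each one go against the level of the geometry? Begin with the first of them: set against B3LYP-D3(BJ)/def2-SVP, PBE0-D3(BJ)/def2-SVP//B3LYP-D3(BJ)/def2-SVP moves the barrier, counted from the reactant at its lowest located minimum, by 1.0 kcal/mol, which counts as about the same, both in electronic energy in the gas phase. Next, set against B3LYP-D3(BJ)/def2-SVP, ωB97X-D/6-311+G(d,p)//B3LYP-D3(BJ)/def2-SVP raises the barrier, counted from the reactant at its lowest located minimum, by 2.9 kcal/mol, both in electronic energy in the gas phase. Finally, set against B3LYP-D3(BJ)/def2-SVP, ωB97X-D/def2-TZVP//B3LYP-D3(BJ)/def2-SVP moves the barrier, counted from the reactant at its lowest located minimum, by 0.4 kcal/mol, which counts as about the same, both in electronic energy in the gas phase.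

Where does the step lead? It ends at `C/[C:8](=[CH:2]\C(F)F)[O:5][SiH:4](C)C`, where Si4 sits on O5 and C2 carries a hydrogen and the difluoromethyl group beside its double bond to C8. The step has a reaction energy of -9.2 kcal/mol in electronic energy between the minima at the two ends of the path at ωB97M-V/def2-TZVP//B3LYP-D3(BJ)/def2-SVP in the gas phase. The same path has a reaction energy of -7.0 kcal/mol in electronic energy between the minima at the two ends of the path at B3LYP-D3(BJ)/def2-SVP in the gas phase.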